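Groups first, from the drawn reactant `C[C:5](=[CH2:4])[C-:9](c1ccccc1)[N+:1](C)=[CH2:7]`. C9 carries a phenyl group and the formal negative charge. Its neighbour N1 carries a methyl group and the formal positive charge. On the other side of C9 sits C5, which carries a methyl group. The two chain ends, C4 and C7, are bare methylene carbons: C4 is double-bonded to C5, and C7 is double-bonded to N1. The whole step as drawn is `C[C:5](=[CH2:4])[C-:9](c1ccccc1)[N+:1](C)=[CH2:7]>>C[C:5]1=[C:9](c2ccccc2)[N:1](C)[CH2:7][CH2:4]1`.

The step drawn here, read from left to right, is a 1,5-electrocyclisation of a C-vinyl azomethine ylide.

Bookkeeping from the drawing: C7-C4 forms, and the product holds a five-membered ring. C5-C4 drops to a single bond, N1-C7 drops to a single bond, and C9-C5 rises to a double bond. The formal charges on C9 and N1 are gone in the product.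

Open questions for the saddle point. How far apart are C7 and C4 there? How much of the new bond exists, and how far have the drawn double bonds given way? Do the two methylene ends change in charge on the way?

Distance first: the optimised saddle point has C7-C4 measuring 2.46 Å at the transition state, set against C7-C4 measuring 1.54 Å at the product end of the path.

The charges are IAO charges and the bond orders are of Wiberg's kind, in the IAO basis, at B3LYP-D3(BJ)/def2-SVP.

For the new bond, the transition state has a bond order of 0.40 for C7-C4 at the transition state, and C7-C4 has made 29% of its change in bond order. This is an early transition state. On the bonds drawn double in the reactant, the transition state has a bond order of 1.31 for N1-C7 at the transition state and a bond order of 1.47 for C5-C4. The remaining bond whose drawn order changes stands at a bond order of 1.39 for C9-C5.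

Now the methylene ends. The start of the step has C7 with a charge of -0.33 e at the reactant end of the path and C4 with a charge of -0.37 e. The saddle point has C7 with a charge of -0.26 e at the transition state and C4 with a charge of -0.35 e.

What does the route look like, and how high is the climb? The path runs in one stage. What follows is electronic energy at ωB97M-V/def2-TZVP on geometries from B3LYP-D3(BJ)/def2-SVP in the gas phase, with each barrier counted from the minimum at the reactant end of the path, wherever nothing else is named. The calculation puts the climb at a barrier of 8.4 kcal/mol in electronic energy above the minimum at the reactant end of the path at ωB97M-V/def2-TZVP//B3LYP-D3(BJ)/def2-SVP in the gas phase.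

Where does the step end? The ring closure comes out with a -52.2 kcal/mol reaction energy in electronic energy between the minima at the two ends of the path at ωB97M-V/def2-TZVP//B3LYP-D3(BJ)/def2-SVP in the gas phase.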